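Let us begin at the reactant end, with the reaction as drawn: `[CH:8]#[N+:1][NH-:5].C/[CH:9]=[CH:4]/CC#N>>C[C@H:9]1[CH:8]=[N:1][NH:5][C@@H:4]1CC#N`. You have two molecules on the left. Take `[CH:8]#[N+:1][NH-:5]`: it is a chain of three heavy atoms, C8, N1 and N5. C8 carries one hydrogen and is drawn with a triple bond to N1, N1 bears a formal plus charge, and N5 carries one hydrogen and a formal minus charge. Now take `C/[CH:9]=[CH:4]/CC#N`: C9 and C4 are the two carbons of the double bond. C9 carries a methyl group, and C4 carries a methylene group that ends in the cyano group. As drawn, from left to right, this step is a 1,3-dipolar cycloaddition of a nitrile imine to an alkene.

Which bonds have to change? Compare the two sides, atom by atom. On the right, in `C[C@H:9]1[CH:8]=[N:1][NH:5][C@@H:4]1CC#N`, C8-C9 forms and N5-C4 forms, so two new bonds join the molecules. The ring you get holds five atoms: C8, N1, N5, C4 and C9. C9-C4 drops to a single bond. C8-N1 is drawn as a triple bond on the left and as a double bond on the right. The methyl group stays on C9, and the methylene group with its cyano group stays on C4.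

That is all the drawing tells you. What it leaves open are the heights and the positions along the path, and for those we turn to the calculation. You need two conventions. For the energies, unless something else is named, barriers are counted from the complex of the two partners and given in electronic energy, in the gas phase, at B3LYP-D3(BJ)/def2-SVP. For the bonds, bond orders are Wiberg bond orders in the IAO basis and charges are IAO charges.

So walk the path with me. How high is the climb from the complex? The computed answer is a barrier of 9.9 kcal/mol in electronic energy above the complex of the two partners at B3LYP-D3(BJ)/def2-SVP in the gas phase. Right beside it stands a barrier of 12.0 kcal/mol in electronic energy above the complex of the two partners at ωB97M-V/def2-TZVP//B3LYP-D3(BJ)/def2-SVP in the gas phase. Where on the path is that summit? The transition state is reached at 31% of the stretch of the path in which the bonds change. And how far have the bond changes come by then? Judged by how far the bond changes have come at the transition state, 24% on average (under 40% early, over 60% late), the transition state is early; the per cent of the stretch says where it lies on the way, which is another measure. The path runs in one stage.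

Keep your eye on C8-C9 and N5-C4 from here on. 49% of the way along the stretch of the path in which the bonds change, the electronic energy at B3LYP-D3(BJ)/def2-SVP in the gas phase lies 5.1 kcal/mol above the complex of the two partners; C8-C9 measures 2.05 Å (bond order 0.54), N5-C4 measures 2.27 Å (0.43). Stay with C8-C9 and N5-C4, and read them again. 97% of the way along that stretch, the energy lies at -43.1 kcal/mol; C8-C9 measures 1.55 Å (bond order 0.97), N5-C4 measures 1.71 Å (0.88). From the point at 97% of that stretch the energy has 15.1 kcal/mol yet to fall to the minimum at the product end of the path. For the whole step the calculation gives a -58.2 kcal/mol reaction energy in electronic energy between the minima at the two ends of the path at B3LYP-D3(BJ)/def2-SVP in the gas phase.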